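`C1COC([C:5](=[O:2])[SiH3:1])O1`

Two groups sit on the carbonyl carbon C5 as drawn, a silyl group bearing three hydrogens and a saturated five-membered ring, and O2 is its doubly bonded partner: `C1COC([C:5](=[O:2])[SiH3:1])O1>>C1COC([C:5][O:2][SiH3:1])O1`. The step drawn here, read from left to right, is a 1,2-shift of silicon from carbon to oxygen in an acylsilane. The reactant is an acylsilane. Its ring holds three carbons and two oxygens, and both oxygens are bonded to the ring carbon attached to C5, an acetal carbon carrying one hydrogen. Silicon passes from C5 to O2: the Si1-C5 bond breaks and the Si1-O2 bond forms. The C5-O2 bond drops to a single bond. The product is a neutral carbene in which C5 has only two bonds, one to O2 and one to the acetal carbon, and O2 now bridges C5 and Si1. No structure was relaxed in a solvent model: each such model acts on the gas-phase geometries as they are; one level serves throughout, B3LYP-D3(BJ)/def2-SVP, and the energies are electronic; the zero of every barrier is the reactant at its lowest located minimum. For this step the calculation gives a barrier of 40.3 kcal/mol in the gas phase and of 41.2 kcal/mol in a conductor-like polarizable continuum model of acetonitrile: a change of +0.9 kcal/mol. Looking at all 105 counted steps of this class, the shift of the barrier has +1.0 kcal/mol as its median and +0.2 kcal/mol to +1.7 kcal/mol as the span of eight in ten; this step is one of the counted; it lies within that span. When a further step of the class is taken up, add 1.0 kcal/mol to its barrier in the gas phase to estimate the one in the conductor-like model of acetonitrile, the margin being 0.8 kcal/mol (so far does the span reach from its median); such a margin leaves the continuum model's own error aside; at 0.8 kcal/mol the margin is over half of the median's 1.0 kcal/mol: the rule says which way the barrier shifts rather than how far. On the present step 40.3 kcal/mol plus 1.0 kcal/mol comes out at 41.3 kcal/mol; computed in the conductor-like model of acetonitrile, the barrier is 41.2 kcal/mol, so that 0.1 kcal/mol lies between the two, inside the margin; with nothing added the gap would be 0.9 kcal/mol. This step's gas-phase barrier is better taken from ωB97M-V/def2-TZVP, which on the same geometries gives 33.1 kcal/mol.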